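Notes on a pair, one group apart. Oxazol-2-yl member: `O=[C:8]1[CH2:4][C:2](c2ncco2)=[C:3](c2ccccc2)[CH2:1][O:7]1>>O=[C:8]=[O:7].c1ccc([C:3]([C:2](c2ncco2)=[CH2:4])=[CH2:1])cc1`. Methoxycarbonyl member: `COC(=O)[C:2]1=[C:3](c2ccccc2)[CH2:1][O:7][C:8](=O)[CH2:4]1>>COC(=O)[C:2]([C:3](c1ccccc1)=[CH2:1])=[CH2:4].O=[C:8]=[O:7]`.

One class holds both reactions shown: taken from left to right as drawn, either one is a retro-hetero-Diels-Alder loss of carbon dioxide from a 3,6-dihydro-2-pyranone to a diene.

Same in both members: the left-hand side is one molecule, a six-membered ring with one oxygen in it. Round the ring the atoms run O7, C8, C4, C2, C3, C1 and back to O7. C8 carries the carbonyl oxygen, C3 carries a phenyl group, and C2 and C3 share the ring's carbon-carbon double bond. The right-hand side is two molecules: carbon dioxide, built from C8, O7 and the carbonyl oxygen, and an open-chain diene with the carbon chain C4, C2, C3, C1. Two bonds are gone: C4-C8 breaks and C1-O7 breaks. Of the remaining changes, O7-C8 rises to a double bond, C4-C2 rises to a double bond, C3-C1 rises to a double bond, and C2-C3 drops to a single bond.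

The one thing changed from member to member is the group on C2. In the oxazol-2-yl member it is an oxazole ring, joined through its carbon between nitrogen and oxygen. In the methoxycarbonyl member it is a methyl ester group, joined through its carbonyl carbon. On the left-hand side C2 is a ring atom; on the right-hand side it is an inner carbon of the diene. Either way the group sits directly on an atom whose bonds change. C2 is next to C4, one end of a breaking bond, and C1, an end of the other breaking bond, lies one atom further off, beyond C3.

What is compared throughout is the electronic reaction energy in the gas phase; two reaction energies within 1.0 kcal/mol of each other are too close to call; otherwise the more negative one is named as the lower; the four numbers rest on the structures optimised at B3LYP-D3(BJ)/def2-SVP; either member's reaction energy is a difference between the separate, relaxed molecules of the two sides: right-hand side less left-hand side. At B3LYP/def2-SVP the oxazol-2-yl member shows a reaction energy of 1.0 kcal/mol, the methoxycarbonyl member one of -0.3 kcal/mol; the two differ by 1.3 kcal/mol, with the methoxycarbonyl member the lower. The oxazol-2-yl member's reaction energy at B3LYP-D3(BJ)/def2-SVP amounts to 5.1 kcal/mol, the methoxycarbonyl member's to 4.0 kcal/mol; the methoxycarbonyl member's reaction energy is the lower of the two, by 1.1 kcal/mol. The methoxycarbonyl member's reaction energy less the oxazol-2-yl member's equals the energy of an exchange on paper, in which the methoxycarbonyl member's reaction runs forwards and the oxazol-2-yl member's backwards. Between B3LYP/def2-SVP and B3LYP-D3(BJ)/def2-SVP the shifts in reaction energy are +4.1 kcal/mol for the oxazol-2-yl member, +4.3 kcal/mol for the methoxycarbonyl member: the difference goes from -1.3 kcal/mol to -1.1 kcal/mol, a change of 0.2 kcal/mol. The count for this class covers 387 pairs built from 306 reactions: a reaction energy shifts by 4.5 kcal/mol in the median, a difference by 0.4 kcal/mol (sizes only); eight in ten differences change by 0.9 kcal/mol at most; a lower member is named at B3LYP/def2-SVP in 276 pairs; at B3LYP-D3(BJ)/def2-SVP that member stays lower in 258, gives way in none, and the call is too close in 18; this pair is part of that count. Looking ahead to the next pair of this class, take the difference as it stands at B3LYP/def2-SVP and use that value at B3LYP-D3(BJ)/def2-SVP: eight pairs out of ten stay within 0.9 kcal/mol; the ranking is kept in 258 of 276 ranked pairs; the 0.4 kcal/mol of a difference compares with 4.5 kcal/mol for a reaction energy on its own: at least double; whether either level is right in itself, these counts do not say. In this pair the difference changes by 0.2 kcal/mol, within the rule's 0.9 kcal/mol; at B3LYP/def2-SVP as at B3LYP-D3(BJ)/def2-SVP, the lower reaction energy belongs to the methoxycarbonyl member.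

How often such an estimate holds was counted on some computed cases of the class; for further cases it may hold less often.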